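`C[C@H:5]1[CH:7]=[C:8](c2ccc(C#N)cc2)[CH2:2][S:6]1(=O)=O`

Look at what hangs on the ring. On C5 there is a methyl group and one hydrogen, and C5 is a stereocentre as drawn. On C8 there is an aryl group, a benzene ring with a cyano group opposite its point of attachment. C7 carries one hydrogen and C2 carries two. S6, bonded to both C5 and C2, carries two oxygens, each drawn with a double bond.

The starting material is `C[C@H]1C=C(c2ccc(C#N)cc2)CS1(=O)=O`, a five-membered ring of four carbons and one sulfur, with one carbon-carbon double bond in it. Labelled, the same molecule is `C[C@H:5]1[CH:7]=[C:8](c2ccc(C#N)cc2)[CH2:2][S:6]1(=O)=O`. The whole change is `C[C@H:5]1[CH:7]=[C:8](c2ccc(C#N)cc2)[CH2:2][S:6]1(=O)=O>>C/[CH:5]=[CH:7]/[C:8](c1ccc(C#N)cc1)=[CH2:2].O=[S:6]=O`.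

In this step the ring comes apart at sulfur: C5-S6 breaks and C2-S6 breaks, and S6 leaves with its two oxygens as sulfur dioxide, `O=S=O`. The four carbons stay joined as a chain. C5-C7 rises to a double bond, C8-C2 rises to a double bond, and C7-C8, the ring's double bond as drawn, drops to a single bond.

The organic product is the diene `[CH2:2]=[C:8](/[CH:7]=[CH:5]/C)c1ccc(C#N)cc1`. The methyl group stays on C5, which keeps its one hydrogen and is now a carbon of a double bond, drawn in the (E) form. The stereocentre at C5 is gone. The aryl group stays on C8, an inner carbon of the chain, and its cyano group is untouched. C2 keeps its two hydrogens and ends as the methylene end of the diene.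

For this reaction's class there is a card, counted over 36 reactions that we computed ourselves; as drawn, each is a cheletropic loss of sulfur dioxide from a 3-sulfolene to a diene, and each has a path that joins its two ends; all of them are computed here along the path that forms the new stereogenic double bond in the (E) form, start from a 3-sulfolene with groups at position 2 or 5 and at position 3 or 4, and vary in the group on a double-bond carbon of 3-sulfolene, with a fixed methyl group on the saturated ring carbon on the far side of the double bond; the card was counted without this reaction, of which the same holds. At ωB97M-V/def2-TZVP//B3LYP-D3(BJ)/def2-SVP in the gas phase, all energies are electronic; a barrier counts from the minimum at the reactant end of the path. On the card the middle eight tenths of the barriers run from 31.3 kcal/mol to 33.3 kcal/mol, around a median of 32.4 kcal/mol: that median is the estimate for this reaction. Tried on its own members, each left out in turn, the median of the others misses the calculated barrier by 0.7 kcal/mol on the mean; 97% of these estimates lie within two kcal/mol. This reaction's barrier from the calculation itself is 32.1 kcal/mol. Against the card's middle eight tenths this barrier lies inside the span. The estimate missed by 0.3 kcal/mol, too high; that is smaller than the card's mean error of 0.7 kcal/mol. At the saddle point, for C5-S6 eight of ten of the card's reactions have 2.42 Å to 2.48 Å; their median, the estimate, is 2.46 Å, and the calculation gives 2.48 Å, 0.02 Å from it; for C2-S6 eight of ten of the card's reactions have 2.10 Å to 2.20 Å; their median, the estimate, is 2.14 Å, and the calculation gives 2.10 Å, 0.04 Å from it. By how far its bonds have changed, this is a central transition state.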